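`C[C:2]#[N+:3][CH2-:1].C[C:4]#[C:8]c1cccc(Cl)c1`

I start with what is drawn. C1 is a bare methylene end with a formal negative charge, and it is bonded to N3. N3 carries the formal positive charge. C2 sits on the other side of N3 and bears a methyl group. In the alkyne, C4 bears a methyl group. C8 bears a phenyl ring with a chlorine at the meta position. So I write the reaction down: `C[C:2]#[N+:3][CH2-:1].C[C:4]#[C:8]c1cccc(Cl)c1>>C[C:2]1=[N:3][CH2:1][C:4](C)=[C:8]1c1cccc(Cl)c1`. As drawn, from left to right, this step is a 1,3-dipolar cycloaddition of a nitrile ylide to an alkyne. I fix the new bonds: C2-C8 forms and C1-C4 forms. The product holds a five-membered ring with one nitrogen.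

How high should the barrier be? The forecaster reasoned that this ylide would react readily because its highest occupied orbital would sit high. The alkyne was thought to bring no activation. The forecaster expected only mild polarization from the aryl group. The forecaster expected the aryl ring and the methyl group on C2 to hinder each other. That should put the barrier above that of a bare alkyne. The forecaster reasoned that two strong carbon-carbon bonds would replace a weak alkyne pi bond and a high-energy dipole. The forecaster expected the step to be exothermic.

Now I need numbers. Energies are given in electronic energy at ωB97M-V/def2-TZVP//B3LYP-D3(BJ)/def2-SVP in the gas phase, unless something else is named, and a barrier is counted from the separated molecules. The calculation gives a barrier of 8.8 kcal/mol in electronic energy above the separated molecules at ωB97M-V/def2-TZVP//B3LYP-D3(BJ)/def2-SVP in the gas phase. The blind forecast of 11.0 kcal/mol for the barrier in electronic energy above the separated molecules at ωB97M-V/def2-TZVP//B3LYP-D3(BJ)/def2-SVP in the gas phase came out 2.2 kcal/mol too high.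

That is the bare electronic energy, so I go through the other kinds one at a time. Zero-point energy is the vibrational energy that a molecule keeps even at absolute zero. With that term I write down a barrier of 9.4 kcal/mol in electronic energy with zero-point energy above the separated molecules at ωB97M-V/def2-TZVP//B3LYP-D3(BJ)/def2-SVP in the gas phase. Enthalpy is the next kind, and I have a barrier of 9.2 kcal/mol in enthalpy above the separated molecules at ωB97M-V/def2-TZVP//B3LYP-D3(BJ)/def2-SVP in the gas phase. Free energy comes next, with a barrier of 21.7 kcal/mol in free energy (harmonic, 1 atm) above the separated molecules at ωB97M-V/def2-TZVP//B3LYP-D3(BJ)/def2-SVP in the gas phase. I change the treatment of the low modes and get a barrier of 22.5 kcal/mol in free energy (low modes after Grimme, 1 atm) above the separated molecules at ωB97M-V/def2-TZVP//B3LYP-D3(BJ)/def2-SVP in the gas phase. The standard state is my last switch. With harmonic modes I have a barrier of 19.8 kcal/mol in free energy (harmonic, 1 M) above the separated molecules at ωB97M-V/def2-TZVP//B3LYP-D3(BJ)/def2-SVP in the gas phase. With the low-mode treatment I have a barrier of 20.6 kcal/mol in free energy (low modes after Grimme, 1 M) above the separated molecules at ωB97M-V/def2-TZVP//B3LYP-D3(BJ)/def2-SVP in the gas phase.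

Now I keep the geometries and change the method. With the saddle point and the minima on both sides kept as optimised at B3LYP-D3(BJ)/def2-SVP, the barrier in electronic energy above the separated molecules in the gas phase comes to 5.8 kcal/mol at B3LYP-D3(BJ)/def2-SVP, 9.2 kcal/mol at M06-2X/def2-TZVP, 8.0 kcal/mol at ωB97X-D/def2-SVP and 8.8 kcal/mol at ωB97M-V/def2-TZVP. I compare each method with the level of the geometry. Going from B3LYP-D3(BJ)/def2-SVP to M06-2X/def2-TZVP//B3LYP-D3(BJ)/def2-SVP, in electronic energy in the gas phase, raises the barrier, counted from the separated molecules, by 3.4 kcal/mol. The second comparison is this: going from B3LYP-D3(BJ)/def2-SVP to ωB97X-D/def2-SVP//B3LYP-D3(BJ)/def2-SVP, in electronic energy in the gas phase, raises the barrier, counted from the separated molecules, by 2.2 kcal/mol.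

The surroundings are my last variable. Going from the gas phase to a conductor-like polarizable continuum model of acetonitrile at B3LYP-D3(BJ)/def2-SVP, in electronic energy, raises the barrier, counted from the separated molecules, by 1.8 kcal/mol. Then, going from the gas phase to the SMD (solvation model based on density) continuum model of acetonitrile at B3LYP-D3(BJ)/def2-SVP, in electronic energy, raises the barrier, counted from the separated molecules, by 2.3 kcal/mol. I turn to the second solvent. Going from the gas phase to a conductor-like polarizable continuum model of toluene at B3LYP-D3(BJ)/def2-SVP, in electronic energy, moves the barrier, counted from the separated molecules, by 1.0 kcal/mol, which counts as about the same. One comparison remains. Going from the gas phase to the SMD (solvation model based on density) continuum model of toluene at B3LYP-D3(BJ)/def2-SVP, in electronic energy, raises the barrier, counted from the separated molecules, by 2.0 kcal/mol.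

Where does the step lead? I find a -90.2 kcal/mol reaction energy in electronic energy between the minima at the two ends of the path at ωB97M-V/def2-TZVP//B3LYP-D3(BJ)/def2-SVP in the gas phase. I also note a -83.1 kcal/mol reaction energy in electronic energy between the minima at the two ends of the path at B3LYP-D3(BJ)/def2-SVP in the gas phase. Finally I take a -95.0 kcal/mol reaction energy in electronic energy between the separate, relaxed molecules of the two sides at ωB97M-V/def2-TZVP//B3LYP-D3(BJ)/def2-SVP in the gas phase. The blind forecast of -70.0 kcal/mol for the reaction energy in electronic energy between the separate, relaxed molecules of the two sides at ωB97M-V/def2-TZVP//B3LYP-D3(BJ)/def2-SVP in the gas phase came out 25.0 kcal/mol too high.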